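You start where the forecaster started. It could see the structures, the bonds that change, the level, the medium and what was asked, and it could see no number of the calculation. Put yourself in that seat and read the step as drawn: `COC(=O)[N:4]=[N+:7]=[N-:8].COC(=O)OC[C:5]#[CH:2]>>COC(=O)OC[c:5]1[n:8][n:7][n:4](C(=O)OC)[cH:2]1`.

The step drawn here, read from left to right, is a 1,3-dipolar cycloaddition of an azide to an alkyne.

Partner A is `COC(=O)[N:4]=[N+:7]=[N-:8]`, which bears N4, N7 and N8, and partner B is `[CH:2]#[C:5]COC(=O)OC`, which bears C2 and C5.

What can you read off the drawing? The ester group stands on N4, and N8 is the free end of the nitrogen chain. C2 carries a hydrogen, and C5 carries the methylene with the carbonate. N4-C2 and N8-C5 form in this step. The product is a five-membered ring holding three nitrogens.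

Now, what would somebody make of that with no computer at hand? The forecaster reasoned that the ester group pulls electron density away from N4, and so mistook that end for the less nucleophilic one, though in an azide the substituted nitrogen is the nucleophilic end. It reasoned that N8 carries the most negative charge of the chain (also a mistake, since the charge drawn on N8 is only formal and N4 is the more negative) and is free to reach toward C5. The forecaster expected N8-C5 to be the shorter forming bond and N4-C2 the longer one.

What about the height of the climb? The forecaster argued that the ester should lower the empty orbital of the azide toward the filled orbital of the alkyne. The forecaster judged the alkyne to be unactivated and guessed a figure for the barrier. The forecaster reasoned that a strongly exothermic step should keep both forming bonds stretched at the transition state, and it judged that transition state central.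

Now open the calculation and take the bonds one at a time. Start with the nitrogen that bears the ester group. The optimised structure has N4-C2 measuring 2.18 Å at the transition state. The forecast of 2.35 Å for N4-C2 turned out 0.17 Å too long.

And the other forming bond? The same structure has N8-C5 measuring 2.19 Å. The forecast of 2.15 Å for N8-C5 turned out 0.04 Å too short, which counts as a hit. N4-C2 at the transition state, 2.18 Å, and N8-C5, 2.19 Å, are about the same.

Where do these two bonds finish? The product has N4-C2 measuring 1.37 Å at the product end of the path and N8-C5 measuring 1.37 Å.

How far along is the transition state, then? For that you need a scale: by bond order is meant the Wiberg bond order in the IAO basis, by charge the IAO charge, at B3LYP-D3(BJ)/def2-SVP. On that scale the transition state carries a bond order of 0.27 for N4-C2 at the transition state and a bond order of 0.29 for N8-C5. Beside them stand a bond order of 2.18 for N7-N8 and a bond order of 2.53 for C2-C5. At the transition state, N4-C2 and N8-C5 are about equally far along, and the two forming bonds have made 23% of their change in bond order on average at the transition state. On the look of this transition state, the blind forecast that the transition state would be central does not hold: this is an early transition state. The path has a single stage.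

What moves between the two molecules on the way there? Partner A has taken up 0.05 e of charge at the transition state, and partner B has given up 0.05 e of charge at the transition state.

Now the energies. Here the level is M06-2X/def2-TZVP//B3LYP-D3(BJ)/def2-SVP in the gas phase, energies are told in electronic energy and a barrier is measured from the separated molecules, save where something else is named. Across the whole step there is a reaction energy of -67.2 kcal/mol in electronic energy between the separate, relaxed molecules of the two sides at M06-2X/def2-TZVP//B3LYP-D3(BJ)/def2-SVP in the gas phase.

What does the transition state cost each partner? The electronic distortion energy of partner A at B3LYP-D3(BJ)/def2-SVP in the gas phase, 19.6 kcal/mol, is larger than that of partner B, 6.3 kcal/mol. Against that stands an electronic interaction energy of -13.5 kcal/mol between the two distorted partners at the transition state at B3LYP-D3(BJ)/def2-SVP in the gas phase. The 19.6 kcal/mol of electronic energy to distort partner A, the 6.3 kcal/mol of electronic energy to distort partner B and the electronic interaction energy of -13.5 kcal/mol between them add up to the barrier of 12.4 kcal/mol in electronic energy above the separated molecules at B3LYP-D3(BJ)/def2-SVP in the gas phase.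

And the height of the climb itself? The calculation arrives at a barrier that comes to 21.9 kcal/mol in electronic energy above the separated molecules at M06-2X/def2-TZVP//B3LYP-D3(BJ)/def2-SVP in the gas phase. The blind forecast of 23.0 kcal/mol for the barrier in electronic energy above the separated molecules at M06-2X/def2-TZVP//B3LYP-D3(BJ)/def2-SVP in the gas phase turned out 1.1 kcal/mol too high, which counts as a hit.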